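In `C[N-:2][N+:9]#[C:7]C(F)(F)F` the reacting chain runs from N2 through N9 to C7. N2 carries a methyl group and the formal negative charge, N9 carries the formal positive charge, and C7 carries a trifluoromethyl group. In the other partner, the alkene `[CH2:3]=[CH:4]CCC`, the double bond joins C3, a methylene end, to C4, which carries a propyl group. The step is written as `C[N-:2][N+:9]#[C:7]C(F)(F)F.CCC[CH:4]=[CH2:3]>>CCC[C@@H:4]1[C:7](C(F)(F)F)=[N:9][N:2](C)[CH2:3]1`. The product `CCC[C@H:4]1[CH2:3][N:2](C)[N:9]=[C:7]1C(F)(F)F` contains, as drawn, a ring of five atoms: C4, C7, N9, N2 and C3. The methyl group remains on N2, the trifluoromethyl group on C7 and the propyl group on C4, and the product as drawn carries no formal charge.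

Two bonds must form, C7-C4 and N2-C3, one at each end of the chain. C3 ends up bonded to N2 and C4 to C7, so the propyl group stands on the ring carbon next to the carbon that bears the trifluoromethyl group. C4-C3 drops to a single bond. C7-N9 is drawn triple in the reactant and double in the product, and N2-N9 is drawn single in both. In the ring of the product, C3 is the one ring atom with two hydrogens, and N9 carries no group beyond its ring bonds.

The structures state what must change and leave the rest open. What is discussed below concerns this one step and its computed path alone. How high is the barrier to the ring closure? How far have the two gaps closed at the top of the climb? Where on the path does the transition state lie? And do C7-C4 and N2-C3 change together or one after the other?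

Two conventions apply from here on. For the energies, barriers are counted from the complex of the two partners; unless something else is named they are given in electronic energy, in the gas phase, at B3LYP-D3(BJ)/def2-SVP. For the bonds, by bond order is meant the Wiberg bond order in the IAO basis, by charge the IAO charge.

The atoms to watch along the path are the two pairs that the new bonds join, C7 with C4 and N2 with C3, and the place to watch them is the top of the climb. In the calculation, 33% into the stretch of the path in which the bonds change, the electronic energy at B3LYP-D3(BJ)/def2-SVP in the gas phase stands at 7.8 kcal/mol above the complex of the two partners; C7-C4 is 2.33 Å long (bond order 0.23), N2-C3 is 2.51 Å long (0.19).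

How high is that summit? The climb comes out as a 7.8 kcal/mol barrier in electronic energy above the complex of the two partners at B3LYP-D3(BJ)/def2-SVP in the gas phase, and beside it stands a 10.7 kcal/mol barrier in electronic energy above the complex of the two partners at ωB97M-V/def2-TZVP//B3LYP-D3(BJ)/def2-SVP in the gas phase.

And what is its place on the path? The transition state lies at 33% of the stretch of the path in which the bonds change, and judged by how far the bond changes have come, the transition state is early.

Toward the product end, the same two pairs of atoms remain the ones to look at, now on the far side of the summit. The computed path has it that 74% into the stretch of the path in which the bonds change, the electronic energy at B3LYP-D3(BJ)/def2-SVP in the gas phase stands at 15.6 kcal/mol below the complex of the two partners; C7-C4 is 1.76 Å long (bond order 0.83), N2-C3 is 2.04 Å long (0.68).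

That leaves the question of order. C7-C4 reaches half of its change at 51% of the stretch of the path in which the bonds change, and N2-C3 reaches half of its change at 58% of that stretch. For the path as a whole, along the path the bonds change in one stage.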